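`[CH:2]#[N+:6][CH2-:5].CCOC[C:4]#[CH:9]>>CCOC[C:4]1=[CH:9][CH:2]=[N:6][CH2:5]1`

`c1ccc([C:2]#[N+:6][CH2-:5])cc1.CCOC[C:4]#[CH:9]>>CCOC[C:4]1=[CH:9][C:2](c2ccccc2)=[N:6][CH2:5]1`

As drawn, from left to right, either reaction is a 1,3-dipolar cycloaddition of a nitrile ylide to an alkyne.

What stays the same in the hydrogen member and the phenyl member is the alkyne, a terminal one: C4 and C9 are joined by a triple bond, C9 carries a hydrogen, and C4 carries an ethoxymethyl group. The three-atom chain of the ylide is also common to both. In it, C2 is triply bonded to N6, which bears the positive formal charge, and N6 is singly bonded to C5, a methylene end with the negative formal charge. In both reactions two bonds form, C2-C9 and C5-C4, and the drawing shows none breaking. C4-C9 drops to a double bond, and the carbon-nitrogen triple bond of the ylide is drawn double in the product. The one group that is changed stands on C2: the hydrogen member has a hydrogen there, the phenyl member a phenyl ring. That group therefore sits directly on a reacting atom, one that acquires a new bond to C9. Each product holds a five-membered ring of four carbons and one nitrogen. Its atoms run C4, C9, C2, N6, C5 and back to C4, with one carbon-carbon double bond and one carbon-nitrogen double bond, and C5 is the ring's methylene. The ethoxymethyl group stays on C4, and the hydrogen or the phenyl ring stays on C2.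

The geometries come from the gas phase for both media; for either member a barrier is the height above the separated molecules; at 1.0 kcal/mol or less a gap counts as too close to call; the numbers compared are electronic energies at B3LYP-D3(BJ)/def2-SVP. For the hydrogen member the barrier in the gas phase is 6.4 kcal/mol, for the phenyl member it is 5.1 kcal/mol, a gap of 1.3 kcal/mol with the phenyl member as the lower. The barriers in a conductor-like polarizable continuum model of toluene are 7.3 kcal/mol for the hydrogen member and 5.6 kcal/mol for the phenyl member: the phenyl member has the lower one, by 1.7 kcal/mol. The hydrogen member's barrier moves by +0.9 kcal/mol from the gas phase to the conductor-like model of toluene, the phenyl member's by +0.5 kcal/mol; taken as the phenyl member's barrier less the hydrogen member's, the gap is -1.3 kcal/mol in the gas phase and -1.7 kcal/mol in the conductor-like model of toluene, a move of 0.4 kcal/mol. Taking the counted pairs of the class together, 136 pairs of 153 reactions, barriers move by 1.0 kcal/mol in the median, gaps by 0.3 kcal/mol, each taken without its sign; in eight of ten pairs the gap moves by 0.5 kcal/mol at most; of the 99 pairs whose gap is called in the gas phase, the order is kept in the conductor-like model of toluene by 94, turned round by none and too close to call for 5; this pair is one of those counted. For a further pair of this class, what the gap is in the gas phase serves as the estimate in the conductor-like model of toluene, and 0.5 kcal/mol is what eight of ten keep within; the barriers themselves move at least twice as far: 1.0 kcal/mol in the median against 0.3 kcal/mol; these numbers leave aside how near the continuum model comes to the truth. With 0.4 kcal/mol, the move of this pair's gap lies within the 0.5 kcal/mol that eight of ten keep; and the order stands: the lower barrier is the phenyl member's in the gas phase and in the conductor-like model of toluene.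

How often such an estimate holds was counted on some computed cases of the class; for further cases it may hold less often.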